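`[H]/N=C(C)/[C:4](C)=[N:5]/[H].[NH2:8][CH:3]=[CH2:2]`

Which bonds have to be made and broken at C4, C2, N5, H8 and N8 in `[H]/N=C(C)/[C:4](C)=[N:5]/[H].[NH2:8][CH:3]=[CH2:2]>>[H]/N=C(\C)[C:4](C)([NH2:5])[CH2:2]/[CH:3]=[N:8]/[H]`? A carbon-carbon bond forms, a hydrogen-nitrogen bond forms, a hydrogen-nitrogen bond breaks, a carbon-nitrogen single bond becomes a double bond, a carbon-carbon double bond becomes a single bond and a carbon-nitrogen double bond becomes a single bond: this pattern the step shares with the other members of its class, steps that start from two molecules, all from a public data set, all recomputed alike. For the class it counts which bonds change and which of them share an atom, nothing else in the molecules; no member has more than 10 non-hydrogen atoms. Two bonds have to be made here, C4-C2 and N5-H8, and one has to be broken, N8-H8. One molecule, `[H]/N=C(C)/[C:4](C)=[N:5]/[H]`, is a diimine: two imine carbons joined to each other, each bearing a methyl group and each doubly bonded to a nitrogen that carries one hydrogen. C4 is one of those carbons and N5 is its nitrogen. The other molecule, `[CH2:2]=[CH:3][NH2:8]`, is ethenamine: C2 is the methylene end of the carbon-carbon double bond, C3 bears one hydrogen and the amino nitrogen N8, and H8 is one of the two hydrogens on N8. Three further bonds change their order: C3-C2 drops to a single bond, N8-C3 rises to a double bond, and C4-N5 drops to a single bond. At the saddle point the reacting atoms C4, N5, H8, N8, C3 and C2 form a ring of six atoms. In the product, C4 carries four groups: its methyl group, the remaining imine carbon, the amino group of N5 and the new methylene link C2. That link ends at C3, now an imine carbon with one hydrogen, doubly bonded to N8, which bears one hydrogen. Counted from the separated molecules: electronic energies, gas phase, geometries from B3LYP-D3(BJ)/def2-SVP throughout. This step's barrier reads 29.5 kcal/mol at M06-2X/def2-TZVP and 30.0 kcal/mol at ωB97M-V/def2-TZVP, a move by +0.5 kcal/mol. Of its class 34 steps are computed alike: for them that move has a median of +1.0 kcal/mol, and eight of ten lie between 0.0 kcal/mol and +1.7 kcal/mol: this step lies inside that span. What carries over to a next step computed alike is the barrier at M06-2X/def2-TZVP plus the class's median, with an allowance of 1.0 kcal/mol, as an estimate of the barrier at ωB97M-V/def2-TZVP: in the class itself that held for eight of ten or more of the steps. Two distances for this step: 0.5 kcal/mol between its barriers at M06-2X/def2-TZVP and at ωB97M-V/def2-TZVP as they stand, 0.5 kcal/mol once the median is added (30.5 kcal/mol): the latter is within the allowance. This step is one of the 34 steps counted.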